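`CS[C:3]([O:2][CH2:9][C:4](C1CC1)=[CH2:5])=[S:6]`

Two groups sit next to the reacting atoms as drawn: a methylsulfanyl group on C3 and a cyclopropyl ring on C4. The step reads `CS[C:3]([O:2][CH2:9][C:4](C1CC1)=[CH2:5])=[S:6]>>CS[C:3](=[O:2])[S:6][CH2:5][C:4](C1CC1)=[CH2:9]`. The step drawn here, read from left to right, is a [3,3] rearrangement of an O-allylic thiono compound to the S-allylic thiolo compound, drawn as one step. In the reactant `[CH2:5]=[C:4]([CH2:9][O:2][C:3](=[S:6])SC)C1CC1`, a xanthate ester, C3 also bears the doubly bonded sulfur S6 and the oxygen O2, and O2 is joined to the methylene carbon C9. C9 is bonded to C4, and a double bond links C4 to the terminal methylene carbon C5. C4 carries no hydrogen, while C5 and C9 carry two each. The reacting atoms run as an open chain of six: S6, C3, O2, C9, C4, C5. The product `[CH2:9]=[C:4]([CH2:5][S:6][C:3](=[O:2])SC)C1CC1` is a carbonyl compound in which C3 bears O2 and two sulfur atoms, and its alkene is again a terminal one on C4. The new bond is S6-C5, which joins the sulfur to a methylene carbon. O2-C9 is lost. C3-O2 rises to a double bond, and S6-C3 drops to a single bond. C9-C4 rises to a double bond, and C4-C5 drops to a single bond. Reaction energies are differences between the reactant and the product, each at its lowest located minimum; both levels are run on one set of geometries, from B3LYP-D3(BJ)/def2-SVP; the energies are electronic, in the gas phase. For this step the calculation gives a reaction energy of -11.9 kcal/mol at B3LYP-D3(BJ)/def2-SVP and of -13.5 kcal/mol at ωB97M-V/def2-TZVP, a shift of -1.6 kcal/mol. In this class, with 344 steps counted, the median shift is -1.3 kcal/mol, with eight of ten between -1.9 kcal/mol and -0.8 kcal/mol; this step, one of those counted, lies inside that span. With a further step of this class in hand, its reaction energy at B3LYP-D3(BJ)/def2-SVP less 1.3 kcal/mol stands for the one at ωB97M-V/def2-TZVP; 0.6 kcal/mol is the margin, as far as that span reaches from the median; what the margin covers is the shift's spread among the counted steps, not the error of either level. Applied to this step, the rule turns -11.9 kcal/mol into -13.2 kcal/mol (less 1.3 kcal/mol); the value computed at ωB97M-V/def2-TZVP is -13.5 kcal/mol, a gap of 0.3 kcal/mol, inside the margin.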